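How close can someone come to the barrier and the transition state of this step with nothing but the structures to go on?

Let us take it patiently. The forecaster could see the structures, the bonds that change, the level of theory and the medium; it could see no number of the calculation. So begin where it began, with the step as drawn: `CC[C:7](=[O:3])[C:9](C)=[C:8](C)[CH3:4]>>CC/[C:7]([OH:3])=[C:9](\C)[C:8](C)=[CH2:4]`.

Read the left side along the chain. O3 is double bonded to C7, which also carries an ethyl group and is joined to C9. C9 bears a methyl group and is double bonded to C8. C8 bears two methyl groups, and one of them is C4, which holds H4. On the right side, the former H4 sits on O3 and C4 is a methylene end on C8. So H4-C4 breaks and H4-O3 forms. Between them, C4-C8 rises to a double bond, C9-C7 rises to a double bond, C8-C9 drops to a single bond and C7-O3 drops to a single bond.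

The step drawn here, read from left to right, is a [1,5] sigmatropic shift of hydrogen from a methyl group, cis to the carbonyl group, to the oxygen of an enone or enal, giving a dienol.

Now the forecaster's reasoning, as it ran before any number existed. The forecaster reasoned that the hydrogen would have to pass between two atoms not especially close. It reasoned that the ring would have to fold into a near-planar arrangement. The forecaster judged that these two demands would set the height of the barrier. For the look of the transition state, it turned to the energy of the step. The forecaster argued that the dienol would trade a strong carbonyl for a weaker carbon-carbon double bond and an enol hydroxyl. It inferred that the step would be uphill. The forecaster reasoned that an uphill step should have a transition state resembling the product. The forecaster expected H4-C4 to be stretched well past its normal length. It expected H4-O3 to be already fairly short. The forecaster concluded that the transition state would be late.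

Now to the calculation, taking the energies to begin with. They need a convention: unless the sentence names something else, read every energy as electronic energy at ωB97M-V/def2-TZVP on geometries from B3LYP-D3(BJ)/def2-SVP in the gas phase and every barrier as measured from the reactant at its lowest located minimum.

The calculation arrives at a 29.3 kcal/mol barrier at ωB97M-V/def2-TZVP//B3LYP-D3(BJ)/def2-SVP in the gas phase, in electronic energy, above the reactant at its lowest located minimum. The blind forecast of 38.0 kcal/mol for the barrier in electronic energy above the reactant at its lowest located minimum at ωB97M-V/def2-TZVP//B3LYP-D3(BJ)/def2-SVP in the gas phase came out 8.7 kcal/mol too high.

The step as a whole carries a reaction energy of 9.6 kcal/mol at ωB97M-V/def2-TZVP//B3LYP-D3(BJ)/def2-SVP in the gas phase, in electronic energy, between the reactant and the product, each at its lowest located minimum.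

Next comes the geometry of the transition state, a structure with a single imaginary frequency of 1726i cm-1. For the bond that breaks, the computed path has H4-C4 measuring 1.10 Å at the reactant end of the path and H4-C4 measuring 1.40 Å at the transition state. The forecast of 1.40 Å for H4-C4 came out exactly right, which counts as a hit.

For the bond that forms, the optimised structures give H4-O3 measuring 0.97 Å at the product end of the path and H4-O3 measuring 1.23 Å at the transition state. The forecast of 1.25 Å for H4-O3 came out 0.02 Å too long, which counts as a hit.

Lengths alone leave open how far the bonds have come, so we need bond orders and charges, and here the charges are IAO charges and the bond orders are of Wiberg's kind, in the IAO basis, at B3LYP-D3(BJ)/def2-SVP. The two bonds to the moving hydrogen show an H4-O3 bond order of 0.43 at the transition state and an H4-C4 bond order of 0.42. Along the chain from C4 stand a C4-C8 bond order of 1.37 and a C8-C9 bond order of 1.36. The chain goes on to O3 with a C9-C7 bond order of 1.35 and a C7-O3 bond order of 1.40.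

Look next at the three atoms of the transfer, each in the same two places. The moving atom has a charge of 0.16 e on H4 at the reactant end of the path and a charge of 0.27 e on H4 at the transition state. The carbon has a charge of -0.39 e on C4 at the reactant end of the path and a charge of -0.47 e on C4 at the transition state. The oxygen has a charge of -0.43 e on O3 at the reactant end of the path and a charge of -0.44 e on O3 at the transition state.

What about the motion across the barrier top? Of the stretching of the two forming and breaking bonds in the imaginary mode, H4-O3 makes up 54%, and the remaining piece of that motion belongs to the other bond.

How does the change unfold? Along the path the bonds change in one stage. Measured by bond order, H4-O3 stands at 53% of its change in bond order at the transition state, and H4-C4 stands at 57% of its change in bond order. Put side by side, H4-C4 and H4-O3 are about equally far along at the transition state. For the pair, the two forming and breaking bonds have made 55% of their change in bond order on average at the transition state.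

That brings us to where the transition state stands on the path: the blind forecast that the transition state would be late does not hold: the saddle point is central.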